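A forecaster working blind saw the structures, the bonds that change and the question put to it, and it saw no calculated number. The reaction as drawn is `NC([N:7]([C@@H]1[C@H]([C@@H](OC(C(O)=O)=C1)[C@H](O)[C@@H](CO)O)NC(C)=O)CCC[CH2:8][Br:6])N>>[C@H](O)([C@H]([C@@H]1OC(C(=O)O)=C[C@H]([N+:7]2(C(N)N)[CH2:8]CCC2)[C@H]1NC(C)=O)O)CO.[Br-:6]`. Read left to right, the step is a cyclisation in which an amine displaces bromide from its own chain. In the reactant, a four-carbon chain on N7 carries Br6 on its terminal carbon C8. N7 also bears a ring carbon and a carbon with two amino groups. N7-C8 forms and C8-Br6 breaks. The product holds a five-membered ring with a formally positive nitrogen, and bromide stands apart as an anion.

The forecaster reasoned that a neutral molecule separating into a cation and an anion should demand much charge transfer to the departing bromine, and the forecaster pictured a late transition state. It thought that closing a five-membered ring should freeze only a few chain rotations. It reasoned that the tether should allow a nearly collinear attack from behind. It judged that the two amino groups would lower the nucleophilicity of N7. It argued that those same groups and the amide hydrogen could reach the departing bromide and stabilise its charge. The forecaster concluded that this internal help should be the main influence on the barrier. It expected C8-Br6 to be strongly stretched at the saddle point, since the separating charges should need considerable bromide character. It expected N7-C8 to be fairly advanced there, and it reasoned that the ring tether and the groups on N7 should keep that bond a little long.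

The origin of the geometries and energies is OrbMol v2, which is a neural network potential. Values are gas-phase free energy (298 K and 1 atm, Grimme's treatment of low modes), measured from the minimum on the reactant side, except where stated. Reactant and products are set apart by a -3.0 kcal/mol reaction energy between the minima at either end, with the products together as an ion pair. For the ring closure itself, the calculation yields a barrier that comes to 30.0 kcal/mol. The blind guess of 27.0 kcal/mol for the barrier was 3.0 kcal/mol too low. Bond orders are Wiberg values, from GFN2-xTB. The saddle point carries C8-Br6 with a bond order of 0.51 at the saddle and N7-C8 with a bond order of 0.37. Turning to distances, the reactant has C8-Br6 measuring 1.95 Å at the reactant end of the path, and the saddle point has C8-Br6 measuring 2.54 Å in the transition state. The forecast of 2.55 Å for C8-Br6 turned out 0.01 Å too long. The product shows an N7-C8 separation of 1.51 Å at the path's end, while the optimised transition state has an N7-C8 separation of 1.96 Å at the saddle point. The forecast of 2.05 Å for N7-C8 turned out 0.09 Å too long. The path was followed from a single initial conformer. The potential approximates ωB97M-V/def2-TZVPD.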